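Begin with what the forecaster could see: the structures, the bonds that change, the level and the medium. What could it not see? Any number from the calculation. Here is the reaction as drawn: `[H]/N=[C:2](C)/[C:5](C)=[N:8]\[O:3]O>>C[C:5]#[N:8].[H]/N=[C:2](\C)[O:3]O`.

Read it from the left. C2 bears a methyl group and the imine nitrogen. C5 bears a methyl group and a double bond to N8. N8 carries O3, and O3 carries one further oxygen. On the way to the two products, C5-C2 breaks, O3-N8 breaks, C2-O3 forms as the new bond, and C5-N8 rises to a triple bond. The reacting atoms make a ring of four atoms at the transition state.

What should such a step cost? The forecaster reasoned that three bonds changing at once in a four-membered array would give an awkward saddle point. It thought the process orbital-forbidden in a purely concerted suprafacial sense. The forecaster judged that the barrier would lie above a simple bond rotation and below a homolytic cleavage.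

And where should the saddle point sit? The forecaster reasoned that strong exothermicity should pull it toward the reactant side. Assembling the four-centre ring should still demand a stretched C5-C2 bond and a partly made C2-O3 bond. The forecaster concluded that the transition state would be central. The forecaster expected both of those bonds about midway between bonded and separated.

Now turn to the calculation. Unless something else is named, an energy here is an electronic energy at ωB97M-V/def2-TZVP on geometries from B3LYP-D3(BJ)/def2-SVP in the gas phase, and a barrier is counted from the minimum at the reactant end of the path. Compare the two ends of the path, and you meet a -42.5 kcal/mol reaction energy in electronic energy between the minima at the two ends of the path at ωB97M-V/def2-TZVP//B3LYP-D3(BJ)/def2-SVP in the gas phase. How high is the climb between them? The climb comes out as a barrier of 57.6 kcal/mol in electronic energy above the minimum at the reactant end of the path at ωB97M-V/def2-TZVP//B3LYP-D3(BJ)/def2-SVP in the gas phase. The blind forecast of 38.0 kcal/mol for the barrier in electronic energy above the minimum at the reactant end of the path at ωB97M-V/def2-TZVP//B3LYP-D3(BJ)/def2-SVP in the gas phase was 19.6 kcal/mol too low.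

Next, the geometry, one bond at a time. Take C2-O3, where the optimised structures have a C2-O3 distance of 1.35 Å at the product end of the path and a C2-O3 distance of 1.67 Å at the transition state. The forecast of 1.95 Å for C2-O3 was 0.28 Å too long. What about the carbon-carbon bond? For C5-C2 you find a C5-C2 distance of 1.51 Å at the reactant end of the path and a C5-C2 distance of 1.68 Å at the transition state. The forecast of 2.05 Å for C5-C2 was 0.37 Å too long. The remaining breaking bond, O3-N8, has an O3-N8 distance of 1.43 Å at the reactant end of the path and an O3-N8 distance of 2.06 Å at the transition state.

Now a second measure of the same bonds. Charges are IAO charges and bond orders are Wiberg bond orders in the IAO basis, at B3LYP-D3(BJ)/def2-SVP. The computed values are a bond order of 0.63 for C2-O3 at the transition state, a bond order of 0.67 for C5-C2 and a bond order of 0.35 for O3-N8. The pair C5-N8 carries a bond order of 2.16 for C5-N8. Look at C2 as well, which has 0.19 e on C2 at the reactant end of the path and 0.30 e on C2 at the transition state. O3 has -0.16 e on O3 at the reactant end of the path and -0.17 e on O3 at the transition state.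

How far has each bond come? C2-O3 has covered 58% of the way to its product bond order, and C5-C2 has covered 31% of the way to its product bond order. O3-N8 has covered 64% of the way to its product bond order. Along the path C5-C2 lags behind O3-N8. On average the three forming and breaking bonds stand at 51% of their change in bond order at the transition state, and the calculation adds a synchronicity of 0.80 at the transition state. The path runs in one stage. On the position along the path, the blind forecast that the transition state would be central holds: the saddle point is central.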